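I start with the drawing. The step is `CC[N+:9](=[CH2:4])[O-:8].FC(F)(F)[C:2]1=[CH:3]CCC1>>CC[N:9]1[CH2:4][C@:2]2(C(F)(F)F)CCC[C@@H:3]2[O:8]1`. The nitrone `[CH2:4]=[N+:9]([O-:8])CC` has an ethyl group on N9, a methylene end at C4 and its oxygen O8. The ring partner is `FC(F)(F)[C:2]1=[CH:3]CCC1`, a cyclopentene with the trifluoromethyl group on C2. C3, the other alkene carbon, carries a hydrogen. For the second member I take `FC(F)[C:2]1=[CH:3]CCC1`, with the difluoromethyl group on C2. That is the one change. Two bonds must form, C4-C2 and O8-C3. C4-N9 drops to a single bond, and C2-C3 drops to a single bond. The product has a new ring of five atoms: N9, C4, C2, C3 and O8. So the varied group sits directly on a carbon that takes a new bond, and C3 is its neighbour.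

The forecaster reasoned that both groups would pull electron density from the alkene. It reasoned that the trifluoromethyl group would pull harder and make C3 more electrophilic for O8. The extra fluorine should also work against that member near the incoming C4. The forecaster expected the electronic effect to outweigh this cost. It expected the trifluoromethyl member to have the lower barrier. It expected only a small margin, since the two effects would partly cancel.

Here the level is ωB97M-V/def2-TZVP//B3LYP-D3(BJ)/def2-SVP in the gas phase, energies are told in electronic energy and a barrier is measured from the separated molecules, save where something else is named. The blind forecast that the trifluoromethyl member would have the lower barrier holds: the barrier in electronic energy above the separated molecules at ωB97M-V/def2-TZVP//B3LYP-D3(BJ)/def2-SVP in the gas phase for the difluoromethyl member, 14.0 kcal/mol, is higher than that for the trifluoromethyl member, 12.7 kcal/mol. I swap one fluorine of the group for a hydrogen, and the barrier in electronic energy above the separated molecules at ωB97M-V/def2-TZVP//B3LYP-D3(BJ)/def2-SVP in the gas phase of the difluoromethyl member lies 1.3 kcal/mol above that of the trifluoromethyl member. Now the size of that gap. The blind forecast of 1.5 kcal/mol for the gap by which the trifluoromethyl member would lie below the other, both barriers taken in electronic energy above the separated molecules at ωB97M-V/def2-TZVP//B3LYP-D3(BJ)/def2-SVP in the gas phase, came out 0.2 kcal/mol too large, which counts as a hit.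

Next I open the transition states. By bond order is meant the Wiberg bond order in the IAO basis, at B3LYP-D3(BJ)/def2-SVP. C4-C2 sits at the changed carbon. I look there now. The trifluoromethyl member shows lengths of 2.19 Å for C4-C2 and 2.05 Å for O8-C3 at the transition state of the trifluoromethyl member, and the difluoromethyl member shows lengths of 2.18 Å for C4-C2 and 2.09 Å for O8-C3 at the transition state of the difluoromethyl member. The two members are about the same in the C4-C2 distance, the share of its change in bond order that C4-C2 has made and the share of its change in bond order that O8-C3 has made, all at the transition state.

O8-C3 closes on the neighbouring carbon. I take that bond next. O8-C3 at the transition state of the difluoromethyl member, 2.09 Å, is longer than that bond at the transition state of the trifluoromethyl member, 2.05 Å.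

Within each member I set the two forming bonds side by side. At the transition state of the trifluoromethyl member, O8-C3 and C4-C2 are about equally far along, and at the transition state of the difluoromethyl member, C4-C2 and O8-C3 are about equally far along. Where on the path does this point sit? The transition state is early in both members.

Where does the step end? The reaction energy in electronic energy between the separate, relaxed molecules of the two sides at ωB97M-V/def2-TZVP//B3LYP-D3(BJ)/def2-SVP in the gas phase for the trifluoromethyl member, -39.4 kcal/mol, and that for the difluoromethyl member, -38.5 kcal/mol, are about the same.

One more look at the barriers, with the geometry's own method. The barrier in electronic energy above the separated molecules at B3LYP-D3(BJ)/def2-SVP in the gas phase for the difluoromethyl member, 7.4 kcal/mol, is higher than that for the trifluoromethyl member, 6.2 kcal/mol.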